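`c1ccc([N+:6](=[CH2:8])[O-:9])cc1.C[Se][CH:2]=[CH2:1]`

The nitrogen N6 of `c1ccc([N+:6](=[CH2:8])[O-:9])cc1` carries a phenyl ring and a formal positive charge. It is joined by a double bond to the methylene carbon C8 and by a single bond to O9, which bears the formal negative charge. Read along the chain, C8, N6 and O9 make a unit of three atoms with N6 in the middle. In `C[Se][CH:2]=[CH2:1]` the methylseleno group sits on C2, and C1, a methylene end, is the other carbon of the double bond. C2 and C1 make a unit of two atoms.

The reaction as drawn is `c1ccc([N+:6](=[CH2:8])[O-:9])cc1.C[Se][CH:2]=[CH2:1]>>C[Se][C@H:2]1[CH2:8][N:6](c2ccccc2)[O:9][CH2:1]1`. As drawn, from left to right, this step is a 1,3-dipolar cycloaddition of a nitrone to an alkene.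

Two bonds form. C8-C2 joins the methylene carbon of the one unit to the carbon that bears the methylseleno group, and O9-C1 joins the oxygen to the methylene end of the other unit. C8-N6 drops to a single bond, and C2-C1 drops to a single bond. The product `C[Se][C@@H:2]1[CH2:1][O:9][N:6](c2ccccc2)[CH2:8]1` is a ring of five atoms. It carries no formal charges. In it the phenyl ring stays on N6, the methylseleno group stays on C2, and C2 stands between C8 and C1. C2 is drawn with a defined configuration. The calculated path runs through the endo transition state, with the methylseleno group as the reference group.

By bond order is meant the Wiberg bond order in the IAO basis, by charge the IAO charge. The level is B3LYP-D3(BJ)/def2-SVP in the gas phase, the energies are given in electronic energy and a barrier is counted from the complex of the two partners, unless something else is named. The pairs to watch along the path are C8 with C2 and O9 with C1. 3% into the stretch of the path in which the bonds change, the electronic energy at B3LYP-D3(BJ)/def2-SVP in the gas phase stands at 4.1 kcal/mol above the complex of the two partners; C8-C2 is 2.74 Å long (bond order 0.06), O9-C1 is 2.57 Å long (0.06).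

With C8-C2 and O9-C1 both forming, where does the transition state lie? The transition state is reached at 48% of the stretch of the path in which the bonds change. How far have the bond changes around N6 and C2 come at that transition state? Judged by how far the bond changes have come at the transition state, 38% on average (under 40% early, over 60% late), the transition state is early; the per cent of the stretch says where it lies on the way, which is another measure. How high is the climb to the transition state that joins C8 to C2 and O9 to C1? The climb comes out as a barrier of 13.3 kcal/mol in electronic energy above the complex of the two partners at B3LYP-D3(BJ)/def2-SVP in the gas phase. Beside it stands a barrier of 17.5 kcal/mol in electronic energy above the complex of the two partners at ωB97M-V/def2-TZVP//B3LYP-D3(BJ)/def2-SVP in the gas phase. The path has a single stage.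

The atoms to read again are C8 and C2, O9 and C1. 50% into the stretch of the path in which the bonds change, the electronic energy at B3LYP-D3(BJ)/def2-SVP in the gas phase stands at 13.3 kcal/mol above the complex of the two partners; C8-C2 is 2.15 Å long (bond order 0.42), O9-C1 is 2.13 Å long (0.35).

The point at 50% of that stretch is not the path's end: its energy stands 41.1 kcal/mol above the minimum at the product end of the path. The step has a -27.8 kcal/mol reaction energy in electronic energy between the minima at the two ends of the path at B3LYP-D3(BJ)/def2-SVP in the gas phase.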